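In the reaction `COC[C@H:5](C)[OH:1].C/[CH:2]=[N:3]/C>>COC[C:5](C)=[O:1].C[CH2:2][NH:3]C`, which bonds between the named atoms change, and what barrier does the calculation give for this step and for others of its class?

The step drawn here, read from left to right, is an uncatalysed transfer of two hydrogens from an alcohol to an imine.

H5-C2 and H1-N3 have to be made, and H5-C5 and O1-H1 have to be broken. In the same step, C5-O1 rises to a double bond and C2-N3 drops to a single bond. H5 leaves C5 for C2, and H1 leaves O1 for N3.

The alcohol is a secondary alcohol with an ether group in its chain. Its reacting carbon, C5, is drawn as a stereocentre and carries four different groups: H5, the hydroxyl oxygen O1, a methyl group and a methoxymethyl group. O1 bears H1 and is bonded to C5. The methoxy oxygen is separated from C5 by one methylene carbon, and none of its bonds changes.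

The imine has a methyl group at each end of its double bond, and these two groups are drawn trans across C2-N3. C2 also bears one hydrogen, and N3 bears no hydrogen. Neither reactant contains a ring or carries a formal charge. The atoms that give up hydrogen, C5 and O1, are directly bonded to each other, and so are the atoms that take it up, C2 and N3.

The products are a ketone and a secondary amine. In the ketone, C5 bears the new double bond to O1, the methyl group and the methoxymethyl group. In the amine, C2 bears the former H5, its original hydrogen and its methyl group, and N3 bears the former H1, its methyl group and the ethyl group that now contains C2.

Barriers from the separated molecules, in electronic energy, in the gas phase, on geometries optimised at B3LYP-D3(BJ)/def2-SVP.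

From M06-2X/def2-TZVP to ωB97M-V/def2-TZVP this step's barrier goes from 30.9 kcal/mol to 30.7 kcal/mol: by -0.2 kcal/mol.

Its class, 62 steps computed alike, has a median of -0.2 kcal/mol for that change, with eight of ten from -0.7 kcal/mol to +0.1 kcal/mol: this step lies inside that span.

Between M06-2X/def2-TZVP and ωB97M-V/def2-TZVP the class's median move is small, -0.2 kcal/mol: on a next step of this class computed alike it is the allowance that counts: 0.5 kcal/mol around the barrier at M06-2X/def2-TZVP with the median added, as in eight of ten or more of these steps.

For this step too the sum came within the allowance: 30.7 kcal/mol, 0.0 kcal/mol from its barrier at ωB97M-V/def2-TZVP; with nothing added the two barriers lie 0.2 kcal/mol apart; this step is one of the 62 steps counted.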